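`O=C1CC[N+:7](=[CH2:3])[N-:6]1.CC(C)O[CH:2]=[CH2:4]>>CC(C)O[C@H:2]1[N:6]2C(=O)CC[N:7]2[CH2:3][CH2:4]1`

`O=C1CC[N+:7](=[CH2:3])[N-:6]1.COC(OC)[CH:2]=[CH2:4]>>COC(OC)[C@@H:2]1[N:6]2C(=O)CC[N:7]2[CH2:3][CH2:4]1`

The pair shown is made of two reactions of a single class: each time, from left to right as drawn, a 1,3-dipolar cycloaddition of an azomethine imine to an alkene.

The single change between the two reactions is the group on C2 of the alkene: the isopropoxy member carries an isopropoxy group there, the dimethoxymethyl member a dimethoxymethyl group. The left-hand side of each reaction holds two molecules. One, common to both members, is a five-membered ring with a carbonyl group, in which N6 bears a negative formal charge and N7 a positive one, and N7 is doubly bonded to the exocyclic methylene carbon C3. The other is the alkene, with its double bond between C2 and the terminal methylene carbon C4. The right-hand side of each reaction holds one neutral molecule, with two five-membered rings fused along the nitrogen-nitrogen bond. It has two new bonds, C3-C4 and N6-C2. The double bonds are gone: C3-N7 drops to a single bond, and C4-C2 drops to a single bond. The formal charges on N6 and N7 are gone as well. The isopropoxy group is joined to C2 through its oxygen atom, the dimethoxymethyl group through its central carbon, which bears the two methoxy groups. On both sides of both reactions, the group sits directly on C2, an atom whose bonds change.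

Reaction energies are ranked with their signs, the more negative being the lower, and not ranked at 1.0 kcal/mol or less apart; only the medium changes; the reaction energies stay electronic and at B3LYP-D3(BJ)/def2-SVP; for both members the reaction energy is taken between the separate, relaxed molecules of the two sides, right-hand side less left-hand side; the same structures, those optimised in the gas phase, are used in both media.

The isopropoxy member's reaction energy in the gas phase amounts to -44.4 kcal/mol, the dimethoxymethyl member's to -47.9 kcal/mol, so that the dimethoxymethyl member lies 3.5 kcal/mol lower.

In a conductor-like polarizable continuum model of toluene, -40.5 kcal/mol is computed as the reaction energy of the isopropoxy member, -43.7 kcal/mol as that of the dimethoxymethyl member: a difference of 3.2 kcal/mol, and the dimethoxymethyl member lies lower.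

On paper, the dimethoxymethyl member's reaction forwards and the isopropoxy member's backwards add up to an exchange, whose energy is the dimethoxymethyl member's reaction energy less the isopropoxy member's.

On going from the gas phase to the conductor-like model of toluene the reaction energy of the isopropoxy member shifts by +3.9 kcal/mol, the one of the dimethoxymethyl member by +4.2 kcal/mol; the difference reads -3.5 kcal/mol in the gas phase and -3.2 kcal/mol in the conductor-like model of toluene and so changes by 0.3 kcal/mol.

For this class the count runs over 288 pairs, which draw on 303 reactions: a pair's difference changes by a median of 0.4 kcal/mol, against 2.9 kcal/mol for a reaction energy alone, both as sizes; in eight pairs out of ten the change is 0.8 kcal/mol or less; 200 pairs can be ranked in the gas phase, and in the conductor-like model of toluene the ranking is unchanged in 184, reversed in none and lost, as too close, in 16; this pair is one of the pairs counted for the class.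

In the case of one more pair from this class, the difference in the gas phase is kept as the estimate in the conductor-like model of toluene, with 0.8 kcal/mol either way covering eight cases out of ten; the lower member stays the lower in 184 of 200 pairs that can be ranked; one reaction energy alone shifts by 2.9 kcal/mol in the median, at least double the 0.4 kcal/mol of a difference; the accuracy of the continuum model is not what these counts test.

This pair: a change of 0.3 kcal/mol in the difference, within the 0.8 kcal/mol that covers eight pairs in ten; the dimethoxymethyl member stays the lower member, in the gas phase and in the conductor-like model of toluene.

How often such an estimate holds was counted on some computed cases of the class; for further cases it may hold less often.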